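`C[N+:8]([CH-:9][C:5](Oc1ccccc1)=[CH2:6])=[CH2:7]`

Which bonds have to be made and broken among C5, C6, C7, N8 and C9? You can read them off the reaction as drawn: `C[N+:8]([CH-:9][C:5](Oc1ccccc1)=[CH2:6])=[CH2:7]>>C[N:8]1[CH:9]=[C:5](Oc2ccccc2)[CH2:6][CH2:7]1`. The step drawn here, read from left to right, is a 1,5-electrocyclisation of a C-vinyl azomethine ylide.

Start with the reactant, `[CH2:6]=[C:5]([CH-:9][N+:8](=[CH2:7])C)Oc1ccccc1`. What is it? Look at it as a chain of five atoms, running C7, N8, C9, C5, C6. C7 is a methylene end, joined by a double bond to N8. N8 carries a methyl group and a formal positive charge, and a single bond links it to C9. C9 bears one hydrogen and a formal negative charge, and a single bond links it to C5. C5 is joined by a double bond to C6, the other methylene end. And what sits on C5 besides? A phenoxy group, attached through its oxygen.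

Now take the bonds one at a time. C7-C6 forms, a new bond between the two ends of the chain. N8-C7 drops to a single bond. C5-C6 drops to a single bond as well. C9-C5 rises to a double bond. Does any bond break outright? None does: each atom of the chain keeps its neighbours and the two ends gain each other.

What is new in the product, `C[N:8]1[CH:9]=[C:5](Oc2ccccc2)[CH2:6][CH2:7]1`? A five-membered ring made of N8, C9, C5, C6 and C7, closed by C7-C6, with its double bond between C9 and C5. The formal charges on N8 and C9 are gone, and C7 and C6 are now ring methylene groups.

The geometries come from B3LYP-D3(BJ)/def2-SVP; the barriers, electronic energies in the gas phase, count from the reactant at its lowest located minimum. 13.0 kcal/mol at M06-2X/def2-TZVP, 11.4 kcal/mol at ωB97M-V/def2-TZVP: this step's barrier moves by -1.6 kcal/mol between the two. In its class, 93 steps computed alike, the same change comes to -1.6 kcal/mol in the median and to between -2.4 kcal/mol and -1.4 kcal/mol in eight of ten: this step lies inside that span. What to allow for on a next step of this class computed alike: 0.8 kcal/mol around the barrier at M06-2X/def2-TZVP with the class's median added, as in eight of ten or more of these steps. For this step too the sum came within the allowance: 11.4 kcal/mol, 0.0 kcal/mol from its barrier at ωB97M-V/def2-TZVP; without the median added the miss is 1.6 kcal/mol; this step is one of the 93 steps counted.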